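Read from the drawing, `C[C:2](O)=[O:3].O=[CH:5][NH2:7]>>C[CH:2](O)[OH:3].O=[C:5]=[NH:7]` places a methyl group, a hydroxyl group and a double bond to O3 on C2 of acetic acid, and a doubly bonded oxygen, H5 and N7 on C5 of formamide. In this step, as in every member of its class, a carbon-hydrogen bond forms, a hydrogen-oxygen bond forms, a carbon-hydrogen bond breaks, a hydrogen-nitrogen bond breaks, a carbon-nitrogen single bond becomes a double bond and a carbon-oxygen double bond becomes a single bond; the members are steps that start from two molecules, all from a public data set and recomputed here. Of a structure only the changing bonds, and which of them have an atom in common, decide on membership; 9 non-hydrogen atoms is the largest member's size. All four species are neutral as drawn. N7 bears H7 and one further hydrogen, and C5 bears H5 as its only hydrogen. The two hydrogens that change partner start on neighbouring atoms of formamide, C5 and N7, joined by a single bond. They end on neighbouring atoms of acetic acid, C2 and O3, joined by a double bond. C5-H5 breaks and C2-H5 forms; N7-H7 breaks and O3-H7 forms. C2-O3 drops to a single bond, and N7-C5 rises to a double bond. At the saddle point the reacting atoms form a ring of six atoms. New in the products are a tetrahedral C2 that bears H5 and two hydroxyl groups on one carbon, and isocyanic acid, whose C5 bears no hydrogen and has a double bond to each of its two neighbours. The geometries come from B3LYP-D3(BJ)/def2-SVP; the barriers, electronic energies in the gas phase, count from the separated molecules. Between M06-2X/def2-TZVP and ωB97M-V/def2-TZVP this step's barrier moves by +2.0 kcal/mol: from 49.2 kcal/mol to 51.2 kcal/mol. Of its class 47 steps are computed alike: for them that move has a median of +1.3 kcal/mol, and eight of ten lie between +0.7 kcal/mol and +2.2 kcal/mol: this step lies inside that span. The barrier at ωB97M-V/def2-TZVP of a next step computed alike is estimated by its barrier at M06-2X/def2-TZVP with the class's median added, give or take 0.9 kcal/mol: it held in eight of ten or more of these steps. With nothing added this step's barriers at M06-2X/def2-TZVP and at ωB97M-V/def2-TZVP lie 2.0 kcal/mol apart; once the median is added the distance is 0.7 kcal/mol (the sum: 50.5 kcal/mol): within the allowance. The 47 steps counted include this step.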